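In the reaction `C[N:9]1[C:5](=[O:4])[C:6](=O)[C:1](Cl)=[C:2]1c1ccc(F)cc1>>C/[N:9]=[C:2](\c1ccc(F)cc1)[C:1](Cl)=[C:6]=O.[C-:5]#[O+:4]`, a methyl group sits on N9, a para-fluorophenyl group on C2, a chlorine atom on C1, and carbonyl oxygens on the adjacent carbons C5 and C6. The step drawn here, read from left to right, is a loss of carbon monoxide from a pyrrole-2,3-dione to an imidoylketene.

The reactant is a five-membered ring with the atom sequence N9, C5, C6, C1, C2, closed by the bond between C2 and N9. C5 is an amide carbonyl carbon, bonded to the ring nitrogen N9, and its oxygen is O4. C6 is a ketone carbon, and the ring's carbon-carbon double bond is C1-C2. Two bonds break, both at C5: the N9-C5 bond breaks and the C5-C6 bond breaks. The ring is open in the product, and C5 and O4 are a separate molecule, carbon monoxide. The double bond C5-O4 of the reactant is drawn there as a triple bond, with a formal negative charge on C5 and a formal positive charge on O4. In the open chain, the N9-C2 bond rises to a double bond, which gives N9 two neighbours, the methyl carbon and C2. The C1-C2 bond drops to a single bond, and the C6-C1 bond rises to a double bond. C6 now has two neighbours, C1 and its oxygen, each joined to it by a double bond: this is the ketene unit of the product.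

In this class one molecule passes through the saddle point; its barriers here are measured from the reactant at its lowest located minimum, at B3LYP-D3(BJ)/def2-SVP, on that level's own geometries and harmonic frequencies, the gas ideal at 1 atm, 298.15 K. To the electronic barrier are added the changes in zero-point energy and thermal enthalpy and the entropy term, which is minus the temperature times the change in entropy. In free energy the barrier of this step reads 45.6 kcal/mol, in electronic energy 50.7 kcal/mol: they differ by the correction, -5.1 kcal/mol. 220 of this class's steps give a median correction of -4.9 kcal/mol; their middle four fifths span -5.5 kcal/mol to -4.2 kcal/mol; the step told here lies inside that range. For a further step of the class: its electronic barrier less 4.9 kcal/mol, margin 0.7 kcal/mol: enough in at least four of five counted steps. For this step the median correction gives 45.8 kcal/mol, the computed barrier 45.6 kcal/mol: a gap of 0.2 kcal/mol, inside the margin.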